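`CC(C)C/[CH:4]=[CH:3]/[O:8][CH2:2]/[CH:5]=[CH:7]\C`

Two bonds carry this rearrangement: C4-C7 forms and O8-C2 breaks. The starting material is the allyl vinyl ether `CC(C)C/[CH:4]=[CH:3]/[O:8][CH2:2]/[CH:5]=[CH:7]\C`, and what comes out is the aldehyde `CC(C)C[C@H:4]([C@@H:7](C)[CH:5]=[CH2:2])[CH:3]=[O:8]`.

Reading the drawn structures, the remaining four bonds of the reacting chain shift along with these two. C3-O8 rises to a double bond and becomes the carbonyl group of the aldehyde. C2-C5 rises to a double bond and becomes the terminal vinyl group. C4-C3 drops to a single bond, and C5-C7 drops to a single bond as well. C4 carries the isobutyl group and C7 carries a methyl group, so the new bond joins two carbons that both become stereocentres in the product. At the transition state the reacting atoms form a ring of six atoms, and the calculation has this ring as a boat.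

That leaves the things a drawing cannot tell. How high is the barrier? Where on the path does the transition state lie? Do the new carbon-carbon bond and the old carbon-oxygen bond change together, or one after the other?

Two conventions are needed for what comes next. On energies, unless something else is named, an energy here is an electronic energy at B3LYP-D3(BJ)/def2-SVP in the gas phase, and a barrier is counted from the minimum at the reactant end of the path. On bonding, by bond order is meant the Wiberg bond order in the IAO basis.

Now walk the path from the ether end, keeping an eye on the gap between the two carbon ends and on the link from oxygen to its methylene carbon. On the way up, at 25% of the stretch of the path in which the bonds change the electronic energy at B3LYP-D3(BJ)/def2-SVP in the gas phase is 29.0 kcal/mol above the minimum at the reactant end of the path, with C4-C7 at 2.62 Å (bond order 0.12), O8-C2 at 1.84 Å (0.56).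

Where is the top of the hill? In the calculation, the transition state comes at 39% of the stretch of the path in which the bonds change. The climb to that point comes out as a 31.1 kcal/mol barrier in electronic energy above the minimum at the reactant end of the path at B3LYP-D3(BJ)/def2-SVP in the gas phase. A single-point energy on the same geometries gives a 37.4 kcal/mol barrier in electronic energy above the minimum at the reactant end of the path at ωB97M-V/def2-TZVP//B3LYP-D3(BJ)/def2-SVP in the gas phase.

Beyond the top, the same two distances are again the thing to look at, together with the energy that still remains above the starting ether. On the product side, at 74% of the stretch of the path in which the bonds change the electronic energy at B3LYP-D3(BJ)/def2-SVP in the gas phase is 20.1 kcal/mol above the minimum at the reactant end of the path, with C4-C7 at 2.07 Å (bond order 0.66), O8-C2 at 2.38 Å (0.07).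

What remains is the question of sequence between the two bonds. The computed bond orders settle it: along the path O8-C2 changes before C4-C7.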